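In `F[C:1]1=[CH:2][C@@H:4](c2ccccc2)[N:7]=[N:5][CH2:3]1`, a six-membered ring, a fluorine sits on C1, one end of the ring's carbon-carbon double bond, and a phenyl group sits on C4, the carbon bonded to N7. C3, bonded to N5, is a methylene. The step as drawn runs `F[C:1]1=[CH:2][C@@H:4](c2ccccc2)[N:7]=[N:5][CH2:3]1>>F[C:1](/[CH:2]=[CH:4]/c1ccccc1)=[CH2:3].[N:7]#[N:5]`. As drawn, from left to right, this step is a retro-Diels-Alder loss of dinitrogen from a 3,6-dihydropyridazine to a diene. C4-N7 and C3-N5 break. N5 and N7 leave as one molecule, and N5-N7 rises to a triple bond. C4-C2 rises to a double bond, C1-C3 rises to a double bond, and C2-C1 drops to a single bond. Both groups stay on their carbons: in `C=C(F)/C=C/c1ccccc1` the fluorine stands on an inner carbon of the diene and the phenyl group on a terminal one.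

The saddle point and the minima on both sides were optimised at B3LYP-D3(BJ)/def2-SVP in the gas phase. Every other level here is a single point on those geometries. How high is the barrier at each level, and what reaction energy does each give? How far does each barrier lie from the number at the geometry's own level?

Unless something else is named, an energy here is an electronic energy at B3LYP-D3(BJ)/def2-SVP in the gas phase, and a barrier is counted from the reactant at its lowest located minimum. In the calculation the step faces a barrier in electronic energy above the reactant at its lowest located minimum at B3LYP-D3(BJ)/def2-SVP in the gas phase that comes to 7.2 kcal/mol. The single points open with a barrier in electronic energy above the reactant at its lowest located minimum at B3LYP/def2-SVP//B3LYP-D3(BJ)/def2-SVP in the gas phase that comes to 5.8 kcal/mol. The next single point gives a barrier in electronic energy above the reactant at its lowest located minimum at M06-2X/6-311+G(d,p)//B3LYP-D3(BJ)/def2-SVP in the gas phase that comes to 9.2 kcal/mol. Then comes a barrier in electronic energy above the reactant at its lowest located minimum at ωB97X-D/6-311+G(d,p)//B3LYP-D3(BJ)/def2-SVP in the gas phase that comes to 10.5 kcal/mol. Beside it stands a barrier in electronic energy above the reactant at its lowest located minimum at ωB97X-D/def2-TZVP//B3LYP-D3(BJ)/def2-SVP in the gas phase that comes to 10.4 kcal/mol. The last single point supplies a barrier in electronic energy above the reactant at its lowest located minimum at PBE0-D3(BJ)/def2-TZVP//B3LYP-D3(BJ)/def2-SVP in the gas phase that comes to 8.7 kcal/mol.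

Now the reaction energies, in the same order. The computed step ends with a reaction energy of -39.9 kcal/mol in electronic energy between the separate, relaxed molecules of the two sides at B3LYP-D3(BJ)/def2-SVP in the gas phase. The single points open with a reaction energy of -46.1 kcal/mol in electronic energy between the separate, relaxed molecules of the two sides at B3LYP/def2-SVP//B3LYP-D3(BJ)/def2-SVP in the gas phase, and next stands a reaction energy of -42.9 kcal/mol in electronic energy between the separate, relaxed molecules of the two sides at M06-2X/6-311+G(d,p)//B3LYP-D3(BJ)/def2-SVP in the gas phase. Then come a reaction energy of -40.0 kcal/mol in electronic energy between the separate, relaxed molecules of the two sides at ωB97X-D/6-311+G(d,p)//B3LYP-D3(BJ)/def2-SVP in the gas phase and a reaction energy of -41.9 kcal/mol in electronic energy between the separate, relaxed molecules of the two sides at ωB97X-D/def2-TZVP//B3LYP-D3(BJ)/def2-SVP in the gas phase. The last single point supplies a reaction energy of -36.1 kcal/mol in electronic energy between the separate, relaxed molecules of the two sides at PBE0-D3(BJ)/def2-TZVP//B3LYP-D3(BJ)/def2-SVP in the gas phase.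

What does the dispersion term do to the barrier at the geometry's own level? At B3LYP-D3(BJ)/def2-SVP, in electronic energy, the D3(BJ) dispersion term raises the barrier, counted from the reactant at its lowest located minimum, by 1.3 kcal/mol. And the remaining levels, one by one? Set against B3LYP-D3(BJ)/def2-SVP, M06-2X/6-311+G(d,p)//B3LYP-D3(BJ)/def2-SVP raises the barrier, counted from the reactant at its lowest located minimum, by 2.0 kcal/mol, both in electronic energy in the gas phase. Next, set against B3LYP-D3(BJ)/def2-SVP, ωB97X-D/6-311+G(d,p)//B3LYP-D3(BJ)/def2-SVP raises the barrier, counted from the reactant at its lowest located minimum, by 3.3 kcal/mol, both in electronic energy in the gas phase. In the same way, set against B3LYP-D3(BJ)/def2-SVP, ωB97X-D/def2-TZVP//B3LYP-D3(BJ)/def2-SVP raises the barrier, counted from the reactant at its lowest located minimum, by 3.2 kcal/mol, both in electronic energy in the gas phase. Finally, set against B3LYP-D3(BJ)/def2-SVP, PBE0-D3(BJ)/def2-TZVP//B3LYP-D3(BJ)/def2-SVP raises the barrier, counted from the reactant at its lowest located minimum, by 1.6 kcal/mol, both in electronic energy in the gas phase.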